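The forecaster could see the structures, the bonds that change, the level and the medium. It could see no number of the calculation. I start where it started, with the drawing: `CC[C:9](C)=[C:6]=O.COC(=O)OC[CH:2]=[O:1]>>CC[C@:9]1(C)[C:6](=O)[O:1][C@@H:2]1COC(=O)OC`. As drawn, from left to right, this step is a [2+2] cycloaddition of a ketene with a carbonyl compound to a beta-lactone. Partner A is `CC[C:9](C)=[C:6]=O`, which bears C6 and C9, and partner B is `COC(=O)OC[CH:2]=[O:1]`, which bears O1 and C2.

I read off the atoms. C9 carries an ethyl and a methyl group. C6 is the central ketene carbon, still joined to its own oxygen. C2 is the aldehyde carbon, and it carries the methylene of the carbonate side chain. Two bonds form: C9-C2 and C6-O1. The product is drawn with a four-membered ring.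

Now the forecast. The forecaster reasoned that C6 would be the electrophilic site. It expected the lone pair of O1 to engage C6 first. It thought that C9-C2 would form later, slowed by the two alkyl groups on C9. The forecaster pictured a short C6-O1 and a long C9-C2 at the transition state. The forecaster thought that a lone pair attacking a weakly polarized ketene and a closing ring would both cost energy. It guessed a figure for the barrier from these two costs. The forecaster concluded that one bond ahead and the other behind would balance out, and that the transition state would be central.

I go to the calculation now, and I take the geometry before anything else. The path runs in one stage. The saddle point carries a single imaginary frequency of 494i cm-1. I look at the motion in that mode. C9-C2 makes up 31% of the stretching of the two forming bonds in the imaginary mode, and C6-O1 makes up 69% of the stretching of the two forming bonds in the imaginary mode.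

Now the carbon-carbon bond. The optimised structure has C9-C2 at 2.17 Å at the transition state. The forecast of 2.25 Å for C9-C2 came out 0.08 Å too long, which counts as a hit.

Now the carbon-oxygen bond. The same structure has C6-O1 at 1.99 Å. The forecast of 1.75 Å for C6-O1 came out 0.24 Å too short.

I need a scale for these two lengths. The closed ring supplies it, with C9-C2 at 1.56 Å at the product end of the path and C6-O1 at 1.37 Å.

Lengths are one ruler. I want the second ruler now. Charges are IAO charges and bond orders are Wiberg bond orders in the IAO basis, at B3LYP-D3(BJ)/def2-SVP. The new bonds show a C9-C2 bond order of 0.37 at the transition state and a C6-O1 bond order of 0.31. The old bonds of the partners carry a C9-C6 bond order of 1.31 and a C2-O1 bond order of 1.40. How far have the new bonds come? C9-C2 has covered 38% of the way to its product bond order, and C6-O1 has covered 30% of the way to its product bond order. By this measure C9-C2 is ahead, so the forecast that C6-O1 would form first does not hold. The two forming bonds have made 34% of their change in bond order on average. One more measure: the step has a synchronicity of 0.87 at the transition state. The blind forecast that the transition state would be central does not hold: the transition state is early.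

Next I follow the charge between the two fragments. Partner A has given up 0.17 e of charge at the transition state, and partner B has taken up 0.17 e of charge at the transition state.

That settles the structure. Now the energies. The level is ωB97M-V/def2-TZVP//B3LYP-D3(BJ)/def2-SVP in the gas phase and the energies are given in electronic energy, unless something else is named; a barrier is counted from the separated molecules. I take the overall balance of the step to begin with: it has a reaction energy of -36.9 kcal/mol in electronic energy between the separate, relaxed molecules of the two sides at ωB97M-V/def2-TZVP//B3LYP-D3(BJ)/def2-SVP in the gas phase.

What does it cost to bend each partner into its shape at the saddle point, and what comes back from their contact? The 19.0 kcal/mol of electronic energy to distort partner A, the 11.1 kcal/mol of electronic energy to distort partner B and the electronic interaction energy of -10.9 kcal/mol between them add up to the barrier of 19.2 kcal/mol in electronic energy above the separated molecules at B3LYP-D3(BJ)/def2-SVP in the gas phase.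

One number is still open, the climb itself. The calculation gives a barrier in electronic energy above the separated molecules at ωB97M-V/def2-TZVP//B3LYP-D3(BJ)/def2-SVP in the gas phase that comes to 23.3 kcal/mol. The blind forecast of 32.0 kcal/mol for the barrier in electronic energy above the separated molecules at ωB97M-V/def2-TZVP//B3LYP-D3(BJ)/def2-SVP in the gas phase came out 8.7 kcal/mol too high.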